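`[Pd+:6](<-[P:1](c1ccccc1)(c1ccccc1)c1ccccc1)(<-[OH:5][B-:3](O)(O)[c:4]1ccc(F)cc1)[c:2]1c(C2C[C@H](C(=O)OC)ON=2)nc(CCCC)[nH]1`

Next to the metal sit a phosphine, the ring carbon C2 of an imidazole, and the oxygen O5 of a boronate. The step, as drawn: `[Pd+:6](<-[P:1](c1ccccc1)(c1ccccc1)c1ccccc1)(<-[OH:5][B-:3](O)(O)[c:4]1ccc(F)cc1)[c:2]1c(C2C[C@H](C(=O)OC)ON=2)nc(CCCC)[nH]1>>[Pd:6]([c:2]1c(C2C[C@@H](ON=2)C(=O)OC)nc(CCCC)[nH]1)(<-[P:1](c1ccccc1)(c1ccccc1)c1ccccc1)([c:4]1ccc(F)cc1)<-[OH:5][B:3](O)O`

The energies and geometries were taken from the neural network potential OrbMol v2. Now for the neighbours, in turn. The phosphine is triphenylphosphine, bound through P1. The imidazole carries a butyl chain on the carbon between its nitrogens. On the carbon beside C2 it holds an isoxazoline ring, and that ring has a methyl ester on the carbon attached to its ring oxygen. Both arrows on Pd6 come from donors, P1 and O5, while C2 is a plain covalent partner. The drawing puts a positive charge on Pd6 and a negative charge on B3. Boron B3 holds O5, further hydroxyl groups and C4 of a para-fluorophenyl ring, and that ring is the group that moves. As drawn, the step is a transmetalation from boron to palladium. At the start C4 is bound to B3 and already reaches the fourth site on Pd6. The bond Pd6-C4 is completed, and C4-B3 is lost. In the end drawing both charges are gone, and what remains of the boronate is boric acid, held on Pd6 through O5.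

The drawing leaves some things open. What stands opposite what on Pd6 at the top of the path? How far has the ring travelled by then? Does O5 keep hold of both Pd6 and B3? Does the phosphine stay in place? The potential approximates ωB97M-V/def2-TZVPD. Now the geometry.

At the saddle point C4 stands opposite P1, and O5 opposite C2. Before the step the angle C2-Pd6-O5 is 174°, at the saddle point 170°, after the step 172°. Pd6-C4 passes from 2.32 Å through 2.14 Å at the saddle point to 2.03 Å. Before the step C4-B3 is 1.65 Å, at the transition state 2.00 Å. The angle Pd6-C4-B3 runs from 85° before the step to 76° in the transition state. Before the step Pd6-O5 is 2.11 Å, at the transition state 2.14 Å. B3-O5 reads 1.47 Å in the transition state, against 1.55 Å before the step and 1.40 Å after the step. Pd6-P1 reads 2.30 Å at the transition state, against 2.25 Å before the step and 2.37 Å after the step.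

On to the energies. Counting starts at the first minimum, in gas-phase electronic energy. The path passes through a saddle point 11.9 kcal/mol above the start. The barrier belongs to one initial conformer. The end lies 1.5 kcal/mol below the start. The end then faces 13.4 kcal/mol for the reverse step. This is one step of the cycle, from a complex treated as formed.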